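Let us take the board slowly and start with what is drawn. The reaction in front of us is `CC[C:7](CC)=[O+:6][O-:2].[OH2:5]>>CC[C:7](CC)([O:6][OH:2])[OH:5]`. C7 carries two ethyl groups, and these two groups stay in place on both sides of the arrow. C7 is also joined by a double bond to O6. O6 bears a formal positive charge and is joined to O2, the end of the chain, which bears a formal negative charge. The second partner is water, `[OH2:5]`, with O5 bonded to H5 and to a second hydrogen. On the right, C7 has four single bonds: two to the ethyl groups, one to O6 and one to O5. O2 now holds the former H5, and the formal charges are gone.

As drawn, from left to right, this step is a gas-phase addition of the O-H bond of a single water or alcohol molecule across a carbonyl oxide.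

Reading across the arrow, two bonds form, C7-O5 and O2-H5, and one breaks, O5-H5. C7-O6 drops to a single bond. So H5 changes partner from O5 to O2, and O5 takes a place on C7. Five atoms are the ones to watch: C7, O6 and O2 of the chain, O5 and H5 of the water.

Now the terms of our walk. The level is B3LYP-D3(BJ)/def2-SVP in the gas phase and the energies are given in electronic energy, unless something else is named; a barrier is counted from the complex of the two partners. The bond orders are of Wiberg's kind, in the IAO basis.

We put our fingers on C7, O5, O2 and H5, and 4% into the stretch of the path in which the bonds change, the electronic energy at B3LYP-D3(BJ)/def2-SVP in the gas phase stands at 6.6 kcal/mol above the complex of the two partners; C7-O5 is 2.33 Å long (bond order 0.11), O2-H5 is 1.72 Å long (0.14), O5-H5 is 1.00 Å long (0.74).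

Where does the transition state lie? The transition state lies at 35% of the stretch of the path in which the bonds change. Judged by how far the bond changes have come, the transition state is early. The calculation gives a barrier of 9.6 kcal/mol in electronic energy above the complex of the two partners at B3LYP-D3(BJ)/def2-SVP in the gas phase; right beside it stands a barrier of 10.7 kcal/mol in electronic energy above the complex of the two partners at ωB97M-V/def2-TZVP//B3LYP-D3(BJ)/def2-SVP in the gas phase.

H5 belongs to two of the three bonds on our list, O2-H5 and O5-H5. Do these two change together or one after the other? Along the path O2-H5 and O5-H5 change together. O2-H5 is half changed at 43% of the stretch of the path in which the bonds change, and O5-H5 is half changed at 44% of that stretch. At the transition state, O2-H5 and O5-H5 are about equally far along.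

And C7-O5, the bond that joins the two partners? C7-O5 is half changed at 45% of the stretch of the path in which the bonds change. The path has a single stage.

Then we look again at C7-O5, O2-H5 and O5-H5, and 99% into the stretch of the path in which the bonds change, the electronic energy at B3LYP-D3(BJ)/def2-SVP in the gas phase stands at 26.3 kcal/mol below the complex of the two partners; C7-O5 is 1.44 Å long (bond order 0.93), O2-H5 is 0.98 Å long (0.80), O5-H5 is 1.84 Å long (0.07).

At 99% of that stretch the path is not yet at its end: the energy there lies 2.8 kcal/mol above the minimum at the product end of the path. In the calculation the step has a reaction energy of -29.1 kcal/mol in electronic energy between the minima at the two ends of the path at B3LYP-D3(BJ)/def2-SVP in the gas phase.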